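At the reactant end of the path stand two separate molecules, with every bond still as drawn. The first is `C/[N+:9]([CH2-:2])=[CH:8]/C#N`, in which a positively charged nitrogen, N9, carries a methyl group and lies between two carbon ends: the methylene carbon C2, which is drawn with the negative charge, and C8, which bears one hydrogen and the cyano group. The second is `C1[CH:1]=[CH:6]1`, a three-membered ring whose double bond joins C1 and C6, with a methylene group as the third ring atom. The product is `C[N:9]1[CH2:2][C@H:6]2C[C@H:1]2[C@H:8]1C#N`.

A comparison of the drawn structures gives the changes. C8-C1 forms and C2-C6 forms, so a five-membered ring of N9, C2, C6, C1 and C8 closes. N9-C8 drops to a single bond; C1-C6 also drops to a single bond and remains as the bond that the new ring shares with the three-membered ring. The product is therefore bicyclic, and the nitrogen in it is neutral. The transition state treated in this case is the exo one.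

The drawn structures leave several matters open. How high does the energy stand along the way, and where on the path is its maximum? How far have the two new bonds come at that maximum? Does the path run through in a single sweep, or does it pause between the two closures?

Two conventions are needed for what comes next. For the bonds, by bond order is meant the Wiberg bond order in the IAO basis. For the energies, barriers are counted from the complex of the two partners; unless something else is named they are given in electronic energy, in the gas phase, at B3LYP-D3(BJ)/def2-SVP.

The place to look near the start is the pair of gaps between the carbon ends of the two molecules. In the calculation, 2% into the stretch of the path in which the bonds change, the electronic energy at B3LYP-D3(BJ)/def2-SVP in the gas phase stands at 0.8 kcal/mol above the complex of the two partners; C8-C1 is 2.87 Å long (bond order 0.08), C2-C6 is 2.70 Å long (0.10).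

Next comes the question of the maximum. On the computed path, the transition state lies at 17% of the stretch of the path in which the bonds change. The climb to it is a barrier in electronic energy above the complex of the two partners at B3LYP-D3(BJ)/def2-SVP in the gas phase that comes to 1.3 kcal/mol. A single-point energy on the same geometries gives a barrier in electronic energy above the complex of the two partners at ωB97M-V/def2-TZVP//B3LYP-D3(BJ)/def2-SVP in the gas phase that comes to 2.4 kcal/mol. As to the character of this saddle point, judged by how far the bond changes have come, the transition state is early. For the two new bonds there, the bond orders show that C2-C6 and C8-C1 are about equally far along at the transition state.

Beyond the saddle point each of the new bonds can be asked where it passes its own midpoint. The computed bond orders show that C2-C6 is half changed at 40% of the stretch of the path in which the bonds change. For the other bond, C8-C1 is half changed at 53% of that stretch. On the question of a pause, the path has a single stage.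

What remains is the product end, where the same two distances and the energy are again the things to inspect. By the computed profile, 97% into the stretch of the path in which the bonds change, the electronic energy at B3LYP-D3(BJ)/def2-SVP in the gas phase stands at 61.3 kcal/mol below the complex of the two partners; C8-C1 is 1.78 Å long (bond order 0.86), C2-C6 is 1.56 Å long (0.97).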